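`CC[CH:8]=[N+:3]=[N-:5].C[C:7]1=[C:6](C)C(=O)OC1=O`

Student: When somebody quotes "the barrier" of this cycloaddition, which number do they mean?

Tutor: Let us begin with the bonds. C8-C7 forms and N5-C6 forms, and those are the two new bonds of the step. C7-C6 drops to a single bond, and so does C8-N3. The partners are `CC[CH:8]=[N+:3]=[N-:5]`, which carries C8, N3 and N5 in a row, and `C[C:7]1=[C:6](C)C(=O)OC1=O`, whose ring holds C7 and C6, each bearing a methyl group. The product is `CC[C@H:8]1[N:3]=[N:5][C@@:6]2(C)C(=O)OC(=O)[C@@:7]12C`. At the transition state the reacting atoms C8, N3, N5, C6 and C7 form a ring of five atoms.

That is one saddle point. How high does it lie? From where do we count? And what does the number become when the same geometries are handed to another method or placed in a solvent model? Before any energy we need a convention: the level is ωB97M-V/def2-TZVP//B3LYP-D3(BJ)/def2-SVP in the gas phase and the energies are given in electronic energy, unless something else is named; a barrier is counted from the separated molecules.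

With that settled, the calculation gives an 8.7 kcal/mol barrier in electronic energy above the separated molecules at ωB97M-V/def2-TZVP//B3LYP-D3(BJ)/def2-SVP in the gas phase.

Now the starting point of the count. Two molecules that approach each other can settle into a complex on the way to the saddle point, and that complex is a zero of its own. Counted from there, the same saddle point shows a 15.5 kcal/mol barrier in electronic energy above the complex of the two partners at ωB97M-V/def2-TZVP//B3LYP-D3(BJ)/def2-SVP in the gas phase. How far apart do the two zeros lie at the level of the geometries? There, counted from the complex of the two partners the barrier in electronic energy at B3LYP-D3(BJ)/def2-SVP in the gas phase is 9.2 kcal/mol higher than counted from the separated molecules. The depth of the complex is no sharp number here: in a double-zeta basis close partners borrow each other's basis functions, and that lowers both the complex and the transition state by a few kcal/mol against the separated molecules.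

Next, the level of theory. The structures stay as they are and only the energy is evaluated anew: with the saddle point and the minima on both sides kept as optimised at B3LYP-D3(BJ)/def2-SVP, the barrier in electronic energy above the separated molecules in the gas phase comes to 4.8 kcal/mol at B3LYP-D3(BJ)/def2-SVP, 8.4 kcal/mol at B3LYP-D3(BJ)/def2-TZVP, 7.0 kcal/mol at M06-2X/6-311+G(d,p), 11.8 kcal/mol at ωB97X-D/def2-TZVP and 8.7 kcal/mol at ωB97M-V/def2-TZVP. Set against the geometry's own level, each change has its shift. For the first, in electronic energy in the gas phase, the change from B3LYP-D3(BJ)/def2-SVP to B3LYP-D3(BJ)/def2-TZVP//B3LYP-D3(BJ)/def2-SVP raises the barrier, counted from the separated molecules, by 3.6 kcal/mol. For the second, in electronic energy in the gas phase, the change from B3LYP-D3(BJ)/def2-SVP to M06-2X/6-311+G(d,p)//B3LYP-D3(BJ)/def2-SVP raises the barrier, counted from the separated molecules, by 2.2 kcal/mol. For the third, in electronic energy in the gas phase, the change from B3LYP-D3(BJ)/def2-SVP to ωB97X-D/def2-TZVP//B3LYP-D3(BJ)/def2-SVP raises the barrier, counted from the separated molecules, by 7.0 kcal/mol.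

Finally, the medium. What does a continuum around the molecules do to the climb? For acetonitrile, going from the gas phase to a conductor-like polarizable continuum model of acetonitrile at B3LYP-D3(BJ)/def2-SVP, in electronic energy, lowers the barrier, counted from the separated molecules, by 1.2 kcal/mol. With the other model of that solvent, going from the gas phase to the SMD (solvation model based on density) continuum model of acetonitrile at B3LYP-D3(BJ)/def2-SVP, in electronic energy, moves the barrier, counted from the separated molecules, by 0.9 kcal/mol, which counts as about the same. For toluene, going from the gas phase to a conductor-like polarizable continuum model of toluene at B3LYP-D3(BJ)/def2-SVP, in electronic energy, moves the barrier, counted from the separated molecules, by 0.5 kcal/mol, which counts as about the same. And in the remaining case, going from the gas phase to the SMD (solvation model based on density) continuum model of toluene at B3LYP-D3(BJ)/def2-SVP, in electronic energy, moves the barrier, counted from the separated molecules, by 0.2 kcal/mol, which counts as about the same.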